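What does the step `[CH2:5]=[NH+:7][CH2-:1].CCO[C:2](C)=[CH2:3]>>CCO[C@:2]1(C)[CH2:1][NH:7][CH2:5][CH2:3]1` do to its bonds, and what barrier does it have? In the alkene `CCO[C:2](C)=[CH2:3]`, C2 bears an ethoxy group and a methyl group, and C3 is a bare methylene end. In the ylide `[CH2:5]=[NH+:7][CH2-:1]`, C5 and C1 are both methylene carbons on N7; N7 bears one hydrogen and the formal positive charge, and C1 bears the formal negative charge. The step drawn here, read from left to right, is a 1,3-dipolar cycloaddition of an azomethine ylide to an alkene. Two bonds form: C5-C3 joins one ylide carbon to the methylene end of the alkene, and C1-C2 joins the other ylide carbon to the substituted alkene carbon. C5-N7 drops to a single bond, and C3-C2 drops to a single bond. The product `CCO[C@@:2]1(C)[CH2:3][CH2:5][NH:7][CH2:1]1` has a new five-membered ring of C2, C1, N7, C5 and C3; N7 is now a neutral amine nitrogen bearing one hydrogen, and C2 bears the ethoxy group, the methyl group, C1 and C3. Electronic energies in the gas phase, barriers from the separated molecules; both levels on geometries from B3LYP-D3(BJ)/def2-SVP. The transition state computed for this step is the exo one. Endo and exo go by the alkene's methyl group here, and not by its ether group. From B3LYP-D3(BJ)/def2-SVP to B3LYP-D3(BJ)/def2-TZVP this step's barrier goes from 6.8 kcal/mol to 9.7 kcal/mol: by +2.9 kcal/mol. Over 170 steps of the class, computed alike, that change has a median of +3.6 kcal/mol; its middle eight tenths run from +2.7 kcal/mol to +4.7 kcal/mol: this step lies inside that span. What carries over to a next step computed alike is the barrier at B3LYP-D3(BJ)/def2-SVP plus the class's median, with an allowance of 1.1 kcal/mol, as an estimate of the barrier at B3LYP-D3(BJ)/def2-TZVP: it held in eight of ten or more of these steps. By themselves this step's two barriers differ by 2.9 kcal/mol; the class's median added gives a sum of 10.4 kcal/mol, 0.7 kcal/mol away: within the allowance. This step is itself among the 170 steps counted.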